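The forecaster could see the two drawn structures and the list of bonds that change; it could see no energy, no length and no bond order. The starting material is `O=C(O)[N+:6]([O-:5])=[CH2:2]`. N6 bears a formal positive charge, O5 a formal negative charge, and N6 also bears the carboxyl group. The product is `O=C(O)[N:6]1[O:5][CH2:2]1`, a ring of three atoms made of C2, N6 and O5.

What has to happen is plain from the drawings. C2-O5 forms. C2-N6 drops to a single bond. Nothing leaves the molecule and nothing joins it.

How costly should this be? The forecaster reasoned that the closure gives up the conjugation of the open form and breaks the carbon-nitrogen pi bond. It expected the payback from the new carbon-oxygen bond to arrive only once the two ends are close. The forecaster thought that the carboxyl group on nitrogen would weaken the double bond and would steady the nitrogen of the product. It expected the barrier to stay high all the same, since the geometry would have to reorganise.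

How close should carbon and oxygen be at the top? The forecaster pictured the distance as shortened from the open form, though it expected the ring value still to lie some way off. It argued that the pi bond would be largely broken there and that the ends would have rotated.

Where on the path should the top lie? The forecaster judged the new bond to be roughly midway while the rest of the geometry would have moved along with it, so it expected a central transition state.

Now the geometry of the calculation. The optimised saddle point, where the reacting atoms form a ring of three atoms, has a single imaginary frequency of 819i cm-1. It shows C2-O5 at 1.96 Å at the transition state, and the closed ring has C2-O5 at 1.41 Å at the product end of the path. On that distance at the top, the blind forecast of 1.85 Å for C2-O5 at the transition state was 0.11 Å too short, which counts as a hit.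

The energy comes next, and it needs a convention: the level is ωB97M-V/def2-TZVP//B3LYP-D3(BJ)/def2-SVP in the gas phase and the energies are given in electronic energy, unless something else is named; a barrier is counted from the minimum at the reactant end of the path. Two other functionals on the same geometries can be set down beforehand. One yields a barrier of 45.7 kcal/mol in electronic energy above the minimum at the reactant end of the path at B3LYP-D3(BJ)/def2-SVP in the gas phase. The other yields a barrier of 46.1 kcal/mol in electronic energy above the minimum at the reactant end of the path at M06-2X/def2-TZVP//B3LYP-D3(BJ)/def2-SVP in the gas phase. The closure then has a barrier of 43.6 kcal/mol in electronic energy above the minimum at the reactant end of the path at ωB97M-V/def2-TZVP//B3LYP-D3(BJ)/def2-SVP in the gas phase. The blind forecast of 33.0 kcal/mol for the barrier in electronic energy above the minimum at the reactant end of the path at ωB97M-V/def2-TZVP//B3LYP-D3(BJ)/def2-SVP in the gas phase was 10.6 kcal/mol too low. The two ends of the path are linked by a reaction energy in electronic energy between the minima at the two ends of the path at ωB97M-V/def2-TZVP//B3LYP-D3(BJ)/def2-SVP in the gas phase that comes to 1.3 kcal/mol.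

How far have the bonds come at the top? For this question, bond orders are Wiberg bond orders in the IAO basis and charges are IAO charges, at B3LYP-D3(BJ)/def2-SVP. The three ring bonds carry a bond order of 0.59 for C2-O5 at the transition state, a bond order of 1.29 for C2-N6 and a bond order of 1.04 for N6-O5. The carbon end goes from -0.25 e on C2 at the reactant end of the path to 0.02 e on C2 at the transition state. The oxygen end goes from -0.46 e on O5 at the reactant end of the path to -0.42 e on O5 at the transition state. As for the course of the changes, along the path the bonds change in one stage. In terms of progress, C2-O5 stands at 33% of its change in bond order at the transition state. Regarding the place of the saddle point on the path, the blind forecast that the transition state would be central does not hold: this is an early transition state.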